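A: Looking at `C[O:7][NH:8][N:1](C)[NH2:3]>>C[O:7][N:1](C)[NH:8][NH2:3]`, the forecaster thought of two groups trading places across the bond joining N1 and N8.

B: Read the drawing for me before we go on.

A: In the reactant the methoxy oxygen O7 is bonded to N8 and the amino nitrogen N3 is bonded to N1. In the product O7 is bonded to N1 and N3 is bonded to N8. N1-N3 and N8-O7 break, N8-N3 and N1-O7 form, and the reacting atoms make a ring of four atoms at the transition state. The bond joining N1 and N8 stays, and N1 keeps its methyl group.

B: How did the forecaster get from that drawing to an energy?

A: It reasoned that both migrating groups would have to bridge at once. The forecaster argued that orbital symmetry should disfavour a double migration of this kind. It judged that oxygen and nitrogen would be poor bridging atoms, and that their lone pairs would repel each other in the ring.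

B: And the overall energy change?

A: The forecaster expected reactant and product to have comparable bonding, and it expected a small overall change. The forecaster reasoned that no strong pull would ease the barrier. It thought the methyl groups could give little help to a four-centre transition state. The forecaster inferred its figure for the barrier from these points.

B: What about the distances at the transition state?

A: The forecaster pictured each migrating group partly bonded to two centres at once. It expected N1-N3 and N8-O7 to be stretched beyond normal single-bond lengths, and it expected neither to be severed yet. It guessed one shared distance for the two.

B: And the position along the path?

A: The forecaster reasoned that a process so close to thermoneutral and so symmetric in character should put the transition state midway between reactant and product.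

B: Now the calculation. What kind of saddle point does it locate?

A: It has a single imaginary frequency of 993i cm-1. Of the stretching of the four forming and breaking bonds in the imaginary mode, N8-N3 makes up 29%. Of the stretching of the four forming and breaking bonds in the imaginary mode, N1-O7 makes up 19%.

B: Take the nitrogen that migrates away from N1.

A: The calculation has N1-N3 measuring 1.40 Å at the reactant end of the path, then N1-N3 measuring 1.73 Å at the transition state. The forecast of 1.95 Å for N1-N3 was 0.22 Å too long.

B: And the oxygen side?

A: The optimised structure has N8-O7 measuring 1.43 Å at the reactant end of the path, then N8-O7 measuring 2.04 Å at the transition state. On this distance, the forecast of 1.95 Å for N8-O7 was 0.09 Å too short, which counts as a hit.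

B: What of the two new bonds?

A: The saddle point has N8-N3 measuring 1.69 Å and N1-O7 measuring 2.09 Å. Further on come N8-N3 measuring 1.40 Å at the product end of the path and N1-O7 measuring 1.42 Å.

B: Distances aside, how far has each bond come?

A: Here bond orders are Wiberg bond orders in the IAO basis and charges are IAO charges, at B3LYP-D3(BJ)/def2-SVP. On the forming side, the bond order of N8-N3 at the transition state, 0.65, is larger than that of N1-O7, 0.26. On the breaking side, the bond order of N1-N3 at the transition state, 0.61, is larger than that of N8-O7, 0.26. In terms of progress, N8-N3 stands at 62% of its change in bond order at the transition state, and N1-O7 stands at 23% of its change in bond order. Likewise N1-N3 stands at 42% of its change in bond order, and N8-O7 stands at 76% of its change in bond order.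

B: And over all four bonds?

A: The four forming and breaking bonds have made 51% of their change in bond order on average. The blind forecast that the transition state would be central holds: this is a central transition state.

B: How many stages does the path have?

A: The path has a single stage.

B: Where does the charge sit as the oxygen moves across?

A: The calculation sets a charge of -0.33 e on O7 at the reactant end of the path beside a charge of -0.59 e on O7 at the transition state. For the nitrogen receiving it, the comparison is a charge of -0.07 e on N1 at the reactant end of the path and a charge of 0.02 e on N1 at the transition state.

B: That leaves the energies. What is the convention?

A: For everything that comes now, barriers are counted from the minimum at the reactant end of the path; unless something else is named they are given in electronic energy, in the gas phase, at ωB97M-V/def2-TZVP//B3LYP-D3(BJ)/def2-SVP. The overall balance of the step is a -1.0 kcal/mol reaction energy in electronic energy between the minima at the two ends of the path at ωB97M-V/def2-TZVP//B3LYP-D3(BJ)/def2-SVP in the gas phase.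

B: And the climb between the two ends?

A: The calculation arrives at a barrier of 88.8 kcal/mol in electronic energy above the minimum at the reactant end of the path at ωB97M-V/def2-TZVP//B3LYP-D3(BJ)/def2-SVP in the gas phase. The blind forecast of 52.0 kcal/mol for the barrier in electronic energy above the minimum at the reactant end of the path at ωB97M-V/def2-TZVP//B3LYP-D3(BJ)/def2-SVP in the gas phase was 36.8 kcal/mol too low.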